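What happens along the path of the step `CO[C:2]1=[CH:9][CH:7]=[CH:4][S:6][C:5]1(C)C>>CO[C:2](/[CH:9]=[CH:7]\[CH:4]=[S:6])=[C:5](C)C`, where does its transition state lie, and how high is its barrier?

C5 is the saturated ring carbon: it carries two methyl groups and is bonded to S6 and to C2. C2 carries the methoxy group and, as drawn, a double bond to C9. C7 is double-bonded to C4, and C4 is bonded to S6. The ring has six atoms. S6-C5 breaks, and it is the one bond drawn as breaking. C5-C2 rises to a double bond, as do C9-C7 and S6-C4. C2-C9 drops to a single bond, as does C7-C4. The step drawn here, read from left to right, is a six-electron ring opening of a 2H-thiopyran, in which the bond from sulfur to the saturated ring carbon breaks, to an open-chain thiocarbonyl compound with a cis middle double bond.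

The forecaster reasoned that the two methyl groups on C5 would lower the barrier by stabilising the tetrasubstituted double bond that develops to C2. It thought the methoxy group on C2 would favour the opening as well, by donating into the new double bond and the conjugated chain. The forecaster argued that the new carbon-sulfur double bond would be a poor sink for the pi electrons. The open chain was expected to sit above the ring in energy. Such an energy balance should put the transition state late, with S6-C5 largely broken. The forecaster judged the height of the barrier from these opposing influences. The forecaster concluded that bond breaking and pi reorganization would happen together. With one transition state the path should run in one stage.

Now the path itself. What follows is electronic energy at B3LYP-D3(BJ)/def2-SVP in the gas phase wherever nothing else is named, with each barrier counted from the minimum at the reactant end of the path. Bond orders are Wiberg bond orders in the IAO basis.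

The bond to watch is S6-C5: 3% into the stretch of the path in which the bonds change, the electronic energy at B3LYP-D3(BJ)/def2-SVP in the gas phase stands at 9.2 kcal/mol above the minimum at the reactant end of the path; S6-C5 is 1.99 Å long (bond order 0.89). For this same bond, S6-C5 reaches half of its change at 47% of the stretch of the path in which the bonds change.

Where does the transition state lie? The transition state comes at 66% of that stretch.

How high is the barrier? The calculation gives a 37.3 kcal/mol barrier in electronic energy above the minimum at the reactant end of the path at ωB97M-V/def2-TZVP//B3LYP-D3(BJ)/def2-SVP in the gas phase. Beside it stands a 28.2 kcal/mol barrier in electronic energy above the minimum at the reactant end of the path at B3LYP-D3(BJ)/def2-SVP in the gas phase. The blind forecast of 28.0 kcal/mol for the barrier in electronic energy above the minimum at the reactant end of the path at B3LYP-D3(BJ)/def2-SVP in the gas phase came out 0.2 kcal/mol too low, which counts as a hit.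

On the position of the saddle point: the blind forecast that the transition state would be late holds: judged by how far the bond change has come at the transition state, 76% (under 40% early, over 60% late), the transition state is late; the per cent of the stretch says where it lies on the way, which is another measure. The blind forecast that the path would run in one stage holds: the path runs in one stage.

Once more the bond to read is S6-C5: 98% into the stretch of the path in which the bonds change, the electronic energy at B3LYP-D3(BJ)/def2-SVP in the gas phase stands at 26.6 kcal/mol above the minimum at the reactant end of the path; S6-C5 is 3.01 Å long (bond order 0.10). The point at 98% of that stretch is not the path's end: its energy stands 4.1 kcal/mol above the minimum at the product end of the path. The step carries a reaction energy of 22.5 kcal/mol in electronic energy between the minima at the two ends of the path at B3LYP-D3(BJ)/def2-SVP in the gas phase.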